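The ring in which the bonds change, five reacting atoms at the saddle point, belongs to this reaction: `[CH:5]#[N+:9][O-:7].COC(=O)[C:2](Cl)=[CH2:1]>>COC(=O)[C@:2]1(Cl)[O:7][N:9]=[CH:5][CH2:1]1`. As drawn, from left to right, this step is a 1,3-dipolar cycloaddition of a nitrile oxide to an alkene.

The nitrile oxide `[CH:5]#[N+:9][O-:7]` is the three-atom partner. Its carbon, C5, carries one hydrogen and is drawn with a triple bond to N9. N9 carries a formal positive charge and is singly bonded to O7, which carries a formal negative charge. The alkene `[CH2:1]=[C:2](Cl)C(=O)OC` is the two-atom partner. Its double bond joins C1, a methylene end with two hydrogens, to C2, which bears a chlorine atom and a methyl ester group. The ester group is attached to C2 through its carbonyl carbon. The carbon-chlorine bond and the link to the ester group stand unchanged on both sides of the reaction as drawn.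

Two bonds form, and each joins an end of one partner to an end of the other. C5-C1 forms between the carbon of the nitrile oxide and the methylene end of the alkene. O7-C2 forms between the oxygen of the nitrile oxide and the carbon that bears the chlorine atom and the ester group. The reaction as drawn therefore pairs oxygen with the substituted carbon of the alkene. C5-N9 drops from a triple to a double bond, and C1-C2 drops to a single bond. N9-O7 is drawn as a single bond in the nitrile oxide and in the product, while the formal charges on N9 and O7 are absent from the product.

New in the product `COC(=O)[C@@:2]1(Cl)[CH2:1][CH:5]=[N:9][O:7]1` is a five-membered ring in which oxygen and nitrogen are neighbours. C2 now bears chlorine, the ester group, O7 and C1, and it is drawn as a stereocentre of one configuration.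

B3LYP-D3(BJ)/def2-SVP for energies, geometries and harmonic frequencies alike, ideal gases at 298.15 K and 1 atm each; in this class two molecules meet at the saddle point, and barriers count from the separated molecules. The Gibbs free energy of activation is the electronic barrier plus the changes in zero-point energy and thermal enthalpy, plus the entropy term, which is minus the temperature times the change in entropy. 7.0 kcal/mol in electronic energy, 19.3 kcal/mol in free energy: a correction of +12.3 kcal/mol. The entropy term alone comes to +11.8 kcal/mol: at the saddle point two molecules move as one unit, and free motion has turned into vibration. Four in five of 1,460 counted reactions of the class show a correction from +11.6 kcal/mol to +14.5 kcal/mol, median +13.2 kcal/mol; here it lies inside that range. Among these reactions a correction of +13.2 kcal/mol brought the electronic barrier to the one in free energy, within a margin of 1.6 kcal/mol, in at least four cases in five. 7.0 kcal/mol plus 13.2 kcal/mol makes 20.2 kcal/mol; computed: 19.3 kcal/mol; the gap, 0.9 kcal/mol, lies inside the margin.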